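Here is the step as drawn, so take a moment with it: `O=[c:4]1[o:8][c:9](-c2ccccc2)[n:2][n:7]1-c1ccoc1>>O=[C:4]=[O:8].c1ccc([C:9]#[N+:2][N-:7]c2ccoc2)cc1`. What sits on the reacting atoms? Start at C9, which carries a phenyl group. Move round the ring to N2, which carries no group of its own and is bonded only to C9 and N7. N7 carries a furan ring, attached through a ring carbon that is not bonded to the furan oxygen. C4 carries an oxygen outside the ring as a carbonyl group, and O8 is the ring oxygen that stands between C4 and C9. And what does the whole molecule on the left look like? It has a five-membered ring of two carbons, two nitrogens and one oxygen, and a second five-membered ring and a six-membered ring hang from it as substituents.

The step drawn here, read from left to right, is a loss of carbon dioxide from a 1,3,4-oxadiazol-2(3H)-one to a nitrile imine.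

Now follow the atoms, one bond at a time. Which bonds break? Two of them: C9-O8 and N7-C4. Both lie in the central ring, so that ring opens in two places and the molecule comes apart into two. What leaves? C4 goes, with its carbonyl oxygen and with O8, and C4-O8 rises to a double bond. That fragment is carbon dioxide, with C4 between two oxygens. What stays behind? The chain of C9, N2 and N7 stays, with the phenyl group still on C9 and the furan ring still on N7. In the product on the right, C9-N2 is drawn as a triple bond, N2 has a formal positive charge and N7 a formal negative charge. Does any bond form between atoms that were apart on the left? None does: these atoms only part from one another. The phenyl and furan rings keep their bonds as drawn on both sides. You now have the whole change in front of you, two ring bonds going and one molecule becoming two. So how far along the path from the ring to the two products does the saddle point lie?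

Counted from the minimum at the reactant end of the path, the energies are electronic, at B3LYP-D3(BJ)/def2-SVP in the gas phase; how far a bond has come is measured by the share made of its change in Wiberg bond order from end to end of the path. The step has a barrier of 53.2 kcal/mol and a reaction energy of +38.4 kcal/mol. The saddle point has C9-O8 at 2.41 Å (bond order 0.13) and N7-C4 at 1.71 Å (bond order 0.57). On the mean the two breaking bonds have come 69% of their way at the saddle point; the 44 steps of its class computed alike show a median of 70%, eight of ten between 68% and 70%: this step lies at the lower edge of that span, within a point of its end. These steps split at their median reaction energy, +37.1 kcal/mol: the less uphill half has its saddle points at a median of 70%, the other half at 70%: within a point of each other: in this class the two halves do not part; this step is of the more uphill half. Taken class by class, 116 classes computed alike: the classes' saddle points lie at a median of 27% in the third with the most downhill median reaction energies (-107.7 kcal/mol to -31.9 kcal/mol), 40% in the middle third, 51% in the third at the uphill end (-6.0 kcal/mol to +37.8 kcal/mol); this step's class, at +37.1 kcal/mol, belongs to the last third; for related steps textbooks know this direction, the more downhill the earlier the saddle point, as the Hammond postulate. In 98 of every 100 steps of this step's class the bond that stands in C9-O8's place is further along at the saddle point than the one in N7-C4's, in 0 the other way round; in 2 the two are level or no call can be made; in this step C9-O8 is the further along. On a next step of this step's class allow for 2 points to either side of the class's median: eight of ten or more of its steps lie within that. On the same geometries the more reliable ωB97M-V/def2-TZVP gives this step a barrier of 60.3 kcal/mol.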